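Which groups sit at the reacting atoms? Read them off the reaction as drawn: `[CH2:1]=[NH+:9][CH2-:6].C[C:7](C)=[CH:5]C(F)(F)F>>C[C:7]1(C)[CH2:1][NH:9][CH2:6][C@@H:5]1C(F)(F)F`. As drawn, from left to right, this step is a 1,3-dipolar cycloaddition of an azomethine ylide to an alkene.

You have two molecules on the left. One is a chain of three atoms: C1 is a methylene end, joined by a double bond to N9, which bears the positive formal charge, and C6 is the other methylene end, which bears the negative formal charge. The other molecule is an alkene with two unlike ends to its double bond, C7-C5: C7 carries two methyl groups, and C5 carries one hydrogen and the trifluoromethyl group.

And on the right? You find a single molecule, a saturated ring of four carbons and one nitrogen. Which bonds are new? C1-C7 forms, joining one methylene end to the dimethyl carbon, and C6-C5 forms, joining the other methylene end to the carbon with the trifluoromethyl group. Which bonds are gone? No pair of atoms comes apart here: C1-N9 drops to a single bond, and C7-C5 drops to a single bond. The two formal charges are absent from the product, where N9 is a neutral amine nitrogen. What has become of the alkene carbons? C7 is now a quaternary ring carbon, and C5 is a stereocentre, drawn with one configuration.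

The class is one in which two molecules become one; a reaction energy here is the product side's energy less the reactant side's, taken between the separate, relaxed molecules of the two sides; energies, geometries and harmonic frequencies alike come from B3LYP-D3(BJ)/def2-SVP, gas phase; free energies are for ideal gases at 298.15 K, each species at 1 atm. This step's reaction energy is -66.8 kcal/mol in electronic energy and -46.7 kcal/mol in free energy: a correction of +20.1 kcal/mol. By itself the entropy term is +15.4 kcal/mol: of two molecules' translation and rotation only one molecule's is left in the product; the remaining +4.7 kcal/mol of the correction comes from zero-point energy and thermal enthalpy. Taking every class together, over 22,021 computed steps in which two molecules become one, none larger than 28 non-hydrogen atoms, the median correction is +18.1 kcal/mol, four in five from +16.1 kcal/mol to +19.7 kcal/mol; a step of an unknown class can go by this: add 18.1 kcal/mol to its electronic reaction energy, give or take 2.0 kcal/mol. The margin is too narrow for some kinds of joining, though, whose correction is only about 15 kcal/mol. In this class by itself 449 steps are counted: a median correction of +18.7 kcal/mol, with four in five from +17.6 kcal/mol to +19.7 kcal/mol; the step told here stands over that range. To estimate the reaction energy in free energy of a further step of this class, add 18.7 kcal/mol to its electronic reaction energy and allow 1.1 kcal/mol, as far as that range reaches from the median; the margins told here describe the correction's spread, not the reaction energy's accuracy. Worked on this step, the rule by the count of molecules gives -48.7 kcal/mol; computed: -46.7 kcal/mol; 2.0 kcal/mol apart, inside the count's margin of 2.0 kcal/mol. With the class's median instead, -66.8 kcal/mol plus 18.7 kcal/mol makes -48.1 kcal/mol, 1.4 kcal/mol away from the computed -46.7 kcal/mol, outside the class's margin of 1.1 kcal/mol; on this step the class's rule is the closer of the two.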